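Which bonds have to be made and broken in `C/[CH:6]=[CH:2]/[CH:4]=[CH:5]\[C:1](c1ncco1)=[C:9]=O>>C[C@H:6]1[CH:2]=[CH:4][CH:5]=[C:1](c2ncco2)[C:9]1=O`, and what is each molecule?

As drawn, from left to right, this step is a six-electron ring closure of a dienylketene to a cyclohexa-2,4-dienone.

The bond that has to be made is C9-C6, a new single bond between the central carbon of the ketene and the methyl-bearing end of the diene chain. As drawn, no connection between two atoms breaks. C9-C1 drops to a single bond. C5-C4 drops to a single bond, and C2-C6 drops to a single bond. C1-C5 rises to a double bond, and C4-C2 rises to a double bond.

The reactant is an open chain with a ketene at one end, and C1 is the substituted carbon of that ketene. The product is a cyclic ketone: C9, C6, C2, C4, C5 and C1 make up its six-membered ring, and C9 is the ketone carbon. C1 carries an oxazole ring, bound through the carbon between its nitrogen and its oxygen. C6 carries a methyl group. In the reactant C6 is an alkene carbon, and in the product it is a stereocentre, drawn as one configuration. The reactant is drawn with C2 and C1 cis across C5-C4, and with the methyl group and C4 trans across C2-C6.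

The geometries, the harmonic frequencies and the energies all come from one level, B3LYP-D3(BJ)/def2-SVP in the gas phase; both reaction energies are differences between the reactant and the product, each at its lowest located minimum, product side less reactant side; throughout this class one molecule becomes another; 298.15 K, every species an ideal gas at 1 atm.

The electronic reaction energy of this step, -24.6 kcal/mol, becomes -20.9 kcal/mol in free energy: the correction amounts to +3.7 kcal/mol.

This correction is made of +0.9 kcal/mol in zero-point energy and thermal enthalpy and +2.8 kcal/mol in the entropy term.

Across all classes, over 14,077 computed steps in which one molecule becomes another (none larger than 26 non-hydrogen atoms), around a median of 0.0 kcal/mol, four in five of the corrections lie from -1.7 kcal/mol to +2.8 kcal/mol; without a class to go by, the estimate is the electronic reaction energy itself, give or take 2.8 kcal/mol.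

Within the class, over 127 counted steps, the correction has its median at +3.4 kcal/mol; +2.6 kcal/mol to +4.3 kcal/mol holds four of five; this step's own correction lies inside that range.

The finer rule puts the reaction energy in free energy of a further step of the class at its electronic reaction energy plus 3.4 kcal/mol, margin 0.9 kcal/mol, as far as that range reaches from the median; such a margin covers the correction alone and says nothing of how accurate either reaction energy is.

This step by the coarser rule: -24.6 kcal/mol unchanged, against -20.9 kcal/mol from the calculation, a gap of 3.7 kcal/mol, outside that rule's margin of 2.8 kcal/mol.

Worked with the class's median, -24.6 kcal/mol plus 3.4 kcal/mol comes to -21.2 kcal/mol, 0.3 kcal/mol from the computed -20.9 kcal/mol, inside the class's margin of 0.9 kcal/mol; the nearer estimate is the class's.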